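`Clc1ccc([C:7]#[N+:8][S-:2])cc1.c1coc([CH:1]=[CH2:9])n1>>Clc1ccc([C:7]2=[N:8][S:2][CH2:9][C@@H:1]2c2ncco2)cc1`

`Fc1ccccc1[C:7]#[N+:8][S-:2].c1coc([CH:1]=[CH2:9])n1>>Fc1ccccc1[C:7]1=[N:8][S:2][CH2:9][C@H:1]1c1ncco1`

As drawn, from left to right, either reaction is a 1,3-dipolar cycloaddition of a nitrile sulfide to an alkene.

Same in both: the alkene partner and the atoms of the dipole that react. The alkene is a vinyl group on an oxazole ring, attached at the ring carbon between the ring oxygen and the ring nitrogen. C1 is the alkene carbon bearing the oxazole, and C9 is the methylene end. The other partner is a nitrile sulfide: C7 is triply bonded to N8, and N8 is singly bonded to S2, with a formal plus on N8 and a formal minus on S2.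

Two bonds form, C7-C1 and S2-C9, and no bond breaks as drawn. C1-C9 drops to a single bond. C7-N8 drops to a double bond.

The one group changed is the aryl group on C7, an atom that gains a bond. In the 4-chlorophenyl member, chlorine stands on the ring carbon opposite the one bonded to C7. In the 2-fluorophenyl member, fluorine stands on a ring carbon adjacent to the one bonded to C7. Neither halogen stands on a reacting atom or on a neighbour of one.

Each product is a neutral five-membered ring of one sulfur, one nitrogen and three carbons. Going round it, the atoms are C7, N8, S2, C9 and C1. C7 keeps the aryl group, C1 keeps the oxazole and is a stereocentre, and C9 is a methylene on sulfur.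

All barriers here are electronic energies in the gas phase; both levels use one set of geometries, optimised at B3LYP-D3(BJ)/def2-SVP; no lower barrier is named where the two lie within 1.0 kcal/mol; the zero of both barriers is the separated molecules.

At B3LYP/def2-SVP the barrier is 11.8 kcal/mol for the 4-chlorophenyl member and 14.1 kcal/mol for the 2-fluorophenyl member: the 4-chlorophenyl member has the lower barrier, by 2.3 kcal/mol.

At B3LYP-D3(BJ)/def2-SVP, the 4-chlorophenyl member has a barrier of 2.1 kcal/mol and the 2-fluorophenyl member one of 2.6 kcal/mol; the gap, 0.5 kcal/mol, is too close to call.

The change from B3LYP/def2-SVP to B3LYP-D3(BJ)/def2-SVP moves the 4-chlorophenyl member's barrier by -9.7 kcal/mol and the 2-fluorophenyl member's by -11.5 kcal/mol: the gap (the 2-fluorophenyl member's barrier less the 4-chlorophenyl member's) goes from +2.3 kcal/mol to +0.5 kcal/mol and so moves by 1.8 kcal/mol.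

Taking the counted pairs of the class together, 522 pairs of 364 reactions, by size, the median move is 9.3 kcal/mol for a barrier and 0.6 kcal/mol for a gap, and eight gaps of ten move by 1.8 kcal/mol or less; the order that is called at B3LYP/def2-SVP, in 317 pairs, stands at B3LYP-D3(BJ)/def2-SVP in 227, is turned round in 8 and is too close to call in 82; this pair is among those counted.

For a further pair of this class, what the gap is at B3LYP/def2-SVP serves as the estimate at B3LYP-D3(BJ)/def2-SVP, and eight of ten stay within 1.8 kcal/mol of that; the barriers themselves move at least twice as far: 9.3 kcal/mol in the median against 0.6 kcal/mol; these numbers are on the change of level alone, not on how true either level is.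

The gap of this pair moves by 1.8 kcal/mol, which lies within the 1.8 kcal/mol that covers eight cases of ten; the pair's order, called at B3LYP/def2-SVP, comes too close to call at B3LYP-D3(BJ)/def2-SVP.

How often such an estimate holds was counted on some computed cases of the class; for further cases it may hold less often.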